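Two bonds have to break in `N#Cc1ccc([C:1]2=[C:7](C(F)(F)F)[CH2:2][S:9](=O)(=O)[CH2:6]2)cc1>>N#Cc1ccc([C:1]([C:7](C(F)(F)F)=[CH2:2])=[CH2:6])cc1.O=[S:9]=O`: C2-S9 and C6-S9, and with them S9 leaves the ring, taking its two oxygens away as sulfur dioxide. The reactant is a sulfone built on a five-membered ring of four carbons and one sulfur. S9 carries two oxygens, each drawn with a double bond, and it sits between two methylene carbons, C2 and C6. The remaining ring atoms, C1 and C7, are joined by the ring's carbon-carbon double bond. C7 stands next to C2 and bears a trifluoromethyl group. C1 stands next to C6 and bears a benzene ring, which has a cyano group at the position opposite its link to C1. Across the four carbons left behind, C7-C1 drops to a single bond, and C2-C7 and C1-C6 each rise to a double bond. The organic product is an open-chain diene in which C2 and C6 are terminal methylene ends, each bound to one carbon only.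

This reaction's class has a card (a summary in numbers, counted over reactions of one class), which rests on 32 reactions of our own computing; each is, as drawn, a cheletropic loss of sulfur dioxide from a 3-sulfolene to a diene; these reactions all start from a 3,4-disubstituted 3-sulfolene with a methoxy, methoxycarbonyl, phenyl or trifluoromethyl group on a double-bond carbon of the ring; their size: 14 to 20 non-hydrogen atoms in all. From one of the card's reactions to the next the group on the other double-bond carbon changes. A barrier counts from the minimum at the reactant end of the path; all energies are electronic, at ωB97M-V/def2-TZVP//B3LYP-D3(BJ)/def2-SVP in the gas phase. Half of the card's barriers lie under 33.7 kcal/mol, half over it; the middle eight tenths reach from 33.2 kcal/mol to 35.6 kcal/mol. Estimating each member by the median of all the others gives a mean absolute error of 1.3 kcal/mol, and 81% of the members come out within two kcal/mol. Made without this reaction, the estimate is 33.7 kcal/mol. For this reaction the calculation gives a barrier of 33.5 kcal/mol. Against the card's middle eight tenths this barrier lies inside the span. The estimate missed by 0.2 kcal/mol, too high; that is smaller than the card's mean error of 1.3 kcal/mol. The two breaking bonds go by length on the card: the shorter of each reaction with the shorter ones, the longer with the longer; at the saddle point, eight of ten of the card's reactions show the shorter breaking bond (C6-S9 here) at 2.09 Å to 2.30 Å; estimate 2.23 Å, calculation 2.20 Å; eight of ten of the card's reactions show the longer breaking bond (C2-S9 here) at 2.35 Å to 2.45 Å; estimate 2.40 Å, calculation 2.43 Å.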